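The question is which bonds change in `[CH2:5]=[S+:2][O-:4].c1coc([C:3]#[CH:6])n1>>c1coc([C:3]2=[CH:6][O:4][S:2][CH2:5]2)n1` and how high the barrier of that change is. The ring of atoms in which the bonds change has five members at the saddle point: C5, S2, O4, C6 and C3. Three of them come from the three-atom partner `[CH2:5]=[S+:2][O-:4]`, a chain of the methylene carbon C5, the sulfur S2 and the oxygen O4, with a double bond C5-S2, a single bond S2-O4, a formal plus charge on S2 and a formal minus charge on O4. The other two come from `[CH:6]#[C:3]c1ncco1`, whose triple bond C3-C6 joins C3, the carbon that carries the oxazole ring, to C6, the terminal carbon with its hydrogen. The oxazole ring is attached through the carbon between its nitrogen and its oxygen, and none of its bonds stands among those that change. The product `[CH:6]1=[C:3](c2ncco2)[CH2:5][S:2][O:4]1` shows which way round the partners meet: C5 is bonded to C3, the substituted carbon, and O4 is bonded to C6, the terminal carbon. C5-C3 forms and O4-C6 forms, so the partners are joined at both ends of the chain and a new ring closes. Read around that ring in the product, the atoms run C3, C6, O4, S2, C5 and back to C3: five ring atoms, with oxygen and sulfur adjacent, a ring double bond between C3 and C6, and the oxazole ring as a substituent on C3. C5-S2 drops to a single bond, and C3-C6, triple in the reactant, is a double bond in the product. S2-O4 is drawn as a single bond on both sides. The formal charges on S2 and O4 are gone in the drawn product. C5 keeps its two hydrogens, C6 keeps its one, and the product holds every atom of both partners.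

Each number in a solvent rests on single points at the gas-phase geometries, in electronic energy at B3LYP-D3(BJ)/def2-SVP, and is set against the gas phase; the barrier is counted from the complex of the two partners; up to 0.5 kcal/mol counts as about the same. For this addition the calculation gives a barrier of 16.6 kcal/mol in the gas phase. The conductor-like model raises the barrier by 0.6 kcal/mol in acetonitrile and raises it by 0.3 kcal/mol in toluene: the second counts as about the same as in the gas phase. SMD lowers the barrier by 0.6 kcal/mol in acetonitrile and lowers it by 0.8 kcal/mol in toluene. Between the conductor-like model and SMD the barrier differs most for acetonitrile: by 1.2 kcal/mol, SMD's being the lower. By charge is meant the IAO charge. The labelled atoms are the methylene carbon C5, the sulfur S2, the oxygen O4 and the alkyne carbons C3 and C6; at them C5-C3 forms, O4-C6 forms, C5-S2 drops to a single bond and C3-C6 goes from a triple bond to a double bond. At the transition state the labelled atoms bear 0.42 e less charge, signs aside, than at the reactant end of the path. Take 100 steps computed alike whose labelled atoms bear over 0.10 e less charge, signs aside, at the transition state: acetonitrile in the conductor-like model lowers the barrier in 30 of them, leaves it about the same in 35 and raises it in 35; this step is among the 35 with the higher barrier; in SMD acetonitrile lowers this step's barrier. Oxidised sulfur needs a larger basis than def2-SVP. This step's gas-phase barrier is better taken from ωB97M-V/def2-TZVP, which on the same geometries gives 23.6 kcal/mol.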